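`COC(=O)[N-:9][N+:2](C)=[CH2:3].CN(C)[CH:4]=[CH2:8]`

C3-C4 and N9-C8 are the bonds that have to be made in `COC(=O)[N-:9][N+:2](C)=[CH2:3].CN(C)[CH:4]=[CH2:8]>>COC(=O)[N:9]1[N:2](C)[CH2:3][C@H:4](N(C)C)[CH2:8]1`.

The step drawn here, read from left to right, is a 1,3-dipolar cycloaddition of an azomethine imine to an alkene.

The azomethine imine on the left is neutral overall and carries two formal charges, positive at N2 and negative at N9. C3 is a methylene end, joined by a double bond to N2, and N2 also bears a methyl group. N9 carries the methoxycarbonyl group. The alkene on the left has a methylene end at C8, while C4 bears one hydrogen and the dimethylamino group. On the product side, C3-C4 joins the methylene end of the azomethine imine to the carbon of the alkene that holds the dimethylamino group. N9-C8 joins the negatively charged nitrogen to the methylene end of the alkene. These new bonds close a five-membered ring of N9, N2, C3, C4 and C8, a pyrazolidine. C3-N2 drops to a single bond. C4-C8 drops to a single bond. Of the bonds drawn on the left, none is gone entirely from between its two atoms. N2 and N9 carry no formal charge in the product, and C4 is drawn there with a defined configuration.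

A reaction energy here is the product side's energy less the reactant side's, taken between the separate, relaxed molecules of the two sides; everything here is at B3LYP-D3(BJ)/def2-SVP in the gas phase, the geometries and harmonic frequencies too; throughout this class two molecules become one; each species counts as an ideal gas at 1 atm, 298.15 K. This step has an electronic reaction energy of -42.5 kcal/mol; in free energy it stands at -23.5 kcal/mol: a correction of +19.0 kcal/mol. Two molecules end as one, so free motion has turned into vibration: the entropy term alone comes to +15.4 kcal/mol; beside the entropy term stands +3.6 kcal/mol of zero-point energy and thermal enthalpy. Over 22,021 computed steps of every class in which two molecules become one (up to 28 non-hydrogen atoms), the corrections have their median at +18.1 kcal/mol; +16.1 kcal/mol to +19.7 kcal/mol holds four in five; for a step whose class is not counted, that gives: electronic reaction energy plus 18.1 kcal/mol, margin 2.0 kcal/mol. The margin is too narrow for some kinds of joining, though, whose correction is only about 15 kcal/mol. Narrowed to this class (238 counted steps) the median correction is +18.7 kcal/mol and four in five fall between +17.7 kcal/mol and +19.7 kcal/mol; this step's own correction lies inside that range. The reaction energy in free energy of a further step of this class is estimated by its electronic reaction energy plus 18.7 kcal/mol, the margin being 1.0 kcal/mol (how far that range reaches from its median); a margin here is on the correction alone, not on the reaction energy's own accuracy. Worked on this step, the rule by the count of molecules gives -24.4 kcal/mol; computed: -23.5 kcal/mol; 0.9 kcal/mol apart, inside the count's margin of 2.0 kcal/mol. By the class's rule the estimate is -42.5 kcal/mol plus 18.7 kcal/mol, or -23.8 kcal/mol: a gap of 0.3 kcal/mol to the computed -23.5 kcal/mol, inside that rule's margin of 1.0 kcal/mol; of the two the class's rule lands nearer.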